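Let us start with what sits on the reacting atoms in `COC(=O)C[C:5]#[N+:1][S-:8].c1coc([CH:2]=[CH2:9])c1>>COC(=O)C[C:5]1=[N:1][S:8][CH2:9][C@H:2]1c1ccco1`. In the first molecule, C5 carries a methylene group that leads on to the methyl ester, and it is drawn triply bonded to N1, which bears a formal positive charge. S8 stands at the end of that chain with a formal negative charge. In the second molecule, C2 bears the furan ring, joined at the ring carbon next to the ring oxygen, and C9 is a methylene end.

Two bonds form, C5-C2 and S8-C9. C2-C9 drops to a single bond, and C5-N1 is drawn as a double bond on the right. The product carries a five-membered ring, with the furan ring and the ester chain as its substituents.

As drawn, from left to right, this step is a 1,3-dipolar cycloaddition of a nitrile sulfide to an alkene.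

The saddle point of this step and the minima on both sides were optimised at B3LYP-D3(BJ)/def2-SVP, and every other level on our board is a single point on those structures. How high is the barrier at that level? What does each of the other levels give for this saddle point? How far apart do those numbers stand?

Let us fix our convention before we write any energy down: energies are given in electronic energy at B3LYP-D3(BJ)/def2-SVP in the gas phase, unless something else is named, and a barrier is counted from the separated molecules. For the step as drawn, the calculation gives a barrier in electronic energy above the separated molecules at B3LYP-D3(BJ)/def2-SVP in the gas phase that comes to 1.1 kcal/mol. Now we take a second zero, and here we find a barrier in electronic energy above the complex of the two partners at B3LYP-D3(BJ)/def2-SVP in the gas phase that comes to 10.7 kcal/mol. Counted from the complex of the two partners the barrier in electronic energy at B3LYP-D3(BJ)/def2-SVP in the gas phase is 9.6 kcal/mol higher than counted from the separated molecules. One caution: in a basis of this size each partner borrows the other's basis functions once the two are close, which lowers the complex and the transition state by a few kcal/mol against the separated molecules (basis-set superposition).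

We go back to the separated molecules and ask what the single points make of the structures already on the board. The first of them brings a barrier in electronic energy above the separated molecules at M06-2X/6-31G(d)//B3LYP-D3(BJ)/def2-SVP in the gas phase that comes to 4.7 kcal/mol. The next one brings a barrier in electronic energy above the separated molecules at ωB97X-D/def2-SVP//B3LYP-D3(BJ)/def2-SVP in the gas phase that comes to 4.7 kcal/mol.

Now we turn to the two ends of the path. At the level of the geometries, the step has a reaction energy of -43.4 kcal/mol in electronic energy between the separate, relaxed molecules of the two sides at B3LYP-D3(BJ)/def2-SVP in the gas phase. The first single point comes with a reaction energy of -49.8 kcal/mol in electronic energy between the separate, relaxed molecules of the two sides at M06-2X/6-31G(d)//B3LYP-D3(BJ)/def2-SVP in the gas phase. The next one comes with a reaction energy of -50.9 kcal/mol in electronic energy between the separate, relaxed molecules of the two sides at ωB97X-D/def2-SVP//B3LYP-D3(BJ)/def2-SVP in the gas phase.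

Back at the saddle point, we return to our last question: how far apart do the barriers stand? Set against B3LYP-D3(BJ)/def2-SVP, M06-2X/6-31G(d)//B3LYP-D3(BJ)/def2-SVP raises the barrier, counted from the separated molecules, by 3.6 kcal/mol, both in electronic energy in the gas phase. For the remaining level on the board, set against B3LYP-D3(BJ)/def2-SVP, ωB97X-D/def2-SVP//B3LYP-D3(BJ)/def2-SVP raises the barrier, counted from the separated molecules, by 3.6 kcal/mol, both in electronic energy in the gas phase.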